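Look at the groups around the carbons that react in this drawing, and you will see most of the case: `C[c:11]1[n:10][n:7][cH:6][n:3][n:8]1.CS[C:5]#[CH:4]>>CS[C:5]1=[CH:4][C@:11]2(C)[N:10]=[N:7][C@H:6]1[N:3]=[N:8]2`. The step drawn here, read from left to right, is a Diels-Alder reaction of an azine with an alkyne. What do you find on those carbons? The azine is a six-membered ring of four nitrogens and two carbons: C11 carries a methyl group and has N8 and N10 beside it, and C6 carries a hydrogen and has N3 and N7 beside it. In the alkyne, C5 carries a methylthio group and the terminal carbon C4 carries a hydrogen. Which bonds form? Two: C11-C4 and C6-C5, so the methylthio end of the alkyne goes to the ring carbon with the hydrogen. What changes in the remaining bonds? C4-C5 drops from a triple to a double bond, C11-N8, C11-N10, N3-C6 and N7-C6 drop to single bonds, and N8-N3 and N10-N7 rise to double bonds. What is new in the product? Three two-atom bridges now link C11, which bears the methyl group, to C6, which bears the hydrogen. Barriers from the separated molecules, in electronic energy, in the gas phase, on geometries optimised at B3LYP-D3(BJ)/def2-SVP. From B3LYP-D3(BJ)/def2-SVP to B3LYP-D3(BJ)/def2-TZVP this step's barrier goes from 12.9 kcal/mol to 15.4 kcal/mol: by +2.5 kcal/mol. Its class, 182 steps computed alike, has a median of +3.0 kcal/mol for that change, with eight of ten from +2.5 kcal/mol to +4.0 kcal/mol: this step lies at the lower edge of that span. On a next step computed alike the B3LYP-D3(BJ)/def2-SVP barrier and the class's median together estimate the barrier that B3LYP-D3(BJ)/def2-TZVP would give, allowance 1.0 kcal/mol: in the class itself that held for eight of ten or more of the steps. Before anything is added, this step's two barriers stand 2.5 kcal/mol apart; the sum comes to 15.9 kcal/mol with the median, 0.5 kcal/mol away: within the allowance. This step belongs to the 182 steps counted.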